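A thiophene ring sits on the alkene and a trifluoromethyl group on the carbonyl carbon of the oxidant in the reaction as drawn: `c1cc([CH:6]=[CH2:1])cs1.FC(F)(F)[C:7](=[O:9])[O:3][OH:4]>>c1cc([C@H:6]2[CH2:1][O:4]2)cs1.FC(F)(F)[C:7]([OH:9])=[O:3]`.

The step drawn here, read from left to right, is an epoxidation of an alkene by a peracid (the Prilezhaev reaction).

The alkene, `[CH2:1]=[CH:6]c1ccsc1`, carries its vinyl group on a ring carbon that is separated from sulfur by one other ring carbon. C6 is the vinyl carbon joined to the thiophene ring and bears one hydrogen; C1 is the methylene end and bears two. The oxidant, `[O:9]=[C:7]([O:3][OH:4])C(F)(F)F`, is trifluoroperacetic acid. Its carbonyl carbon C7 bears the trifluoromethyl group, the carbonyl oxygen O9 and O3, the inner oxygen of the peroxy unit. O3 is joined to O4, the outer oxygen, and O4 bears the hydrogen H4.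

Between these atoms three bonds form and two break. O4 passes to the alkene: C1-O4 and C6-O4 are new bonds, and O4-O3 breaks. H4 passes from O4 to the carbonyl oxygen: O4-H4 breaks and H4-O9 forms. Of the remaining bonds, C1-C6 drops to a single bond, O3-C7 rises to a double bond and C7-O9 drops to a single bond.

New in `c1cc([C@H:6]2[CH2:1][O:4]2)cs1` is a three-membered oxirane ring of C1, C6 and O4, with the thiophene ring on C6. The other product, `[O:3]=[C:7]([OH:9])C(F)(F)F`, is trifluoroacetic acid, with the former H4 on O9 and O3 as its carbonyl oxygen.

Geometries from B3LYP-D3(BJ)/def2-SVP; on them electronic energies in the gas phase, barriers from the separated molecules.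

Between B3LYP/def2-SVP and B3LYP-D3(BJ)/def2-SVP this step's barrier moves by -4.0 kcal/mol: from 9.7 kcal/mol to 5.7 kcal/mol.

That move has a median of -4.3 kcal/mol in its class (149 steps computed alike) and runs from -5.4 kcal/mol to -3.5 kcal/mol in eight of ten: this step lies inside that span.

A next step of this class computed alike: its barrier at B3LYP/def2-SVP plus the class's median, give or take 1.1 kcal/mol, is what to expect at B3LYP-D3(BJ)/def2-SVP: it held in eight of ten or more of these steps.

Held against this step: the sum, 5.4 kcal/mol, lies 0.3 kcal/mol from the barrier at B3LYP-D3(BJ)/def2-SVP, 5.7 kcal/mol: inside the allowance.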